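The substituents come first in `COC(=O)c1ccc([C:9]2=[C:6](C)[C:3](=[O:8])[C:5](=[O:10])[O:2]2)cc1>>COC(=O)c1ccc([C:9]([C:6](C)=[C:3]=[O:8])=[O:2])cc1.[C-:5]#[O+:10]`: a methyl group sits on C6, and C9 carries a benzene ring with a methyl ester at its para position. The step drawn here, read from left to right, is a loss of carbon monoxide from a furan-2,3-dione to an alpha-oxoketene.

The reactant is a five-membered ring of four carbons and one oxygen, running C9, C6, C3, C5, O2 and back to C9. The ring's one carbon-carbon double bond lies between C9 and C6. C3 carries a ketone oxygen, O8. C5 carries a carbonyl oxygen, O10, and is bonded to C3 on one side and the ring oxygen O2 on the other. The product side has two molecules. One is an open chain in which C9 is a ketone carbon with O2 as its oxygen, and C3 is the ketene carbon, doubly bonded to C6 and to O8. The other is carbon monoxide, made of C5 and O10, drawn with a triple bond, a formal minus charge on C5 and a formal plus charge on O10.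

Two bonds break, O2-C5 and C5-C3, and these are the two that tie C5 into the ring. No pair of atoms that stands apart in the reactant is joined in the products. O2-C9 rises to a double bond. C3-C6 also rises to a double bond. C6-C9 drops to a single bond.

Throughout this class one molecule becomes two; each reaction energy is the difference between the separate, relaxed molecules of the two sides: what the product side has, less what the reactant side has; geometries, harmonic frequencies and energies are all computed at B3LYP-D3(BJ)/def2-SVP in the gas phase; 298.15 K, every species an ideal gas at 1 atm. A correction of -15.3 kcal/mol leads from this step's reaction energy of 25.0 kcal/mol in electronic energy to 9.7 kcal/mol in free energy. -12.6 kcal/mol is the entropy term by itself: splitting one molecule into two trades vibration for translation and rotation; the remaining -2.7 kcal/mol of the correction comes from zero-point energy and thermal enthalpy. Over 8,144 computed steps of every class in which one molecule becomes two (up to 24 non-hydrogen atoms), the corrections have their median at -15.1 kcal/mol; -17.1 kcal/mol to -13.3 kcal/mol holds four in five; a step of an unknown class can go by this: take 15.1 kcal/mol off its electronic reaction energy, give or take 2.0 kcal/mol. That margin comes from the steps counted, most of which lose a small molecule, and does not hold for every class: many steps that split a molecule take off about 18 kcal/mol. Among 350 counted steps of this class the median correction is -15.7 kcal/mol; -16.2 kcal/mol to -14.9 kcal/mol holds four in five; this step's own correction lies inside that range. With the class known, take 15.7 kcal/mol off a further step's electronic reaction energy to get the one in free energy, with a margin of 0.8 kcal/mol, as far as that range reaches from the median; the two margins come from how far the corrections scatter; the error of the level itself is in neither. For this step the coarser estimate is 9.9 kcal/mol, the computed value 9.7 kcal/mol: 0.2 kcal/mol away, inside the coarser rule's margin of 2.0 kcal/mol. The class's rule yields 25.0 kcal/mol less 15.7 kcal/mol, that is 9.3 kcal/mol, and leaves 0.4 kcal/mol to the computed 9.7 kcal/mol: inside the class's margin of 0.8 kcal/mol; the nearer estimate is the coarser one. For steps of this kind the more reliable ωB97M-V/def2-TZVP puts the electronic reaction energy about 8 kcal/mol lower than B3LYP-D3(BJ)/def2-SVP does, which would make it about +17 kcal/mol for this step.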